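Which bonds have to be made and broken in `N#Cc1ccc([C@H:9]2[CH:2]=[CH:8][CH2:10][CH:1]=[CH:4]2)cc1>>N#Cc1ccc(-[c:9]2[cH:2][cH:8][cH:10][cH:1][cH:4]2)cc1.[H][H]`?

As drawn, from left to right, this step is a loss of dihydrogen from a cyclohexa-1,4-diene to an arene.

One bond is new on the product side: H9-H10, between two hydrogens that start on separate ring carbons. Two bonds are gone: H9-C9 and C10-H10.

What is each molecule? The reactant has a ring of six carbons, joined in the sequence C9, C2, C8, C10, C1, C4 and closed back to C9, with drawn double bonds at C2-C8 and C1-C4. The products are a biphenyl with one cyano group, at a para position of one ring, and dihydrogen.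

What sits at the reacting atoms? C9 carries H9 and a benzene ring, and the cyano group stands para to that link. C10, para to C9 in the diene ring, is a methylene carbon with H10 and one further hydrogen. In the product, C9 holds the cyano-bearing ring and no hydrogen, and C10 holds one hydrogen.

How do the ring bonds differ between the two sides? C9-C2, C9-C4, C8-C10 and C10-C1, drawn single in the diene, gain double-bond character. C2-C8 and C1-C4 lose double-bond character.

The geometries come from B3LYP-D3(BJ)/def2-SVP and stay the same at both levels; reaction energies are differences between the separate, relaxed molecules of the two sides; the comparison is of electronic energies in the gas phase.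

At B3LYP-D3(BJ)/def2-SVP this step's reaction energy is -5.1 kcal/mol; at B3LYP-D3(BJ)/def2-TZVP it is -6.9 kcal/mol; that is a shift of -1.8 kcal/mol.

For this class (117 counted steps), the median shift is -1.9 kcal/mol, with eight of ten between -2.1 kcal/mol and -1.6 kcal/mol; among those counted, this step lies inside that span.

As to a further step of the class, take 1.9 kcal/mol off its reaction energy at B3LYP-D3(BJ)/def2-SVP to estimate the one at B3LYP-D3(BJ)/def2-TZVP; 0.3 kcal/mol is the margin (how far that span reaches from its median); such a margin covers the move from one level to the other and says nothing of the error left at the second.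

On this step: -5.1 kcal/mol less 1.9 kcal/mol gives -7.0 kcal/mol; the calculation at B3LYP-D3(BJ)/def2-TZVP has -6.9 kcal/mol, 0.1 kcal/mol away, inside the margin.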